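Bonds to make and break, read off `N[C:6](N[CH:7](O)[CH:5]=O)=[O:9]>>N[C:6]1([O:9][CH:5]=O)N[CH:7]1O`: C7-C6 and C5-O9 to make, C7-C5 to break, and C6-O9 to take from double to single. A carbon-carbon bond forms, a carbon-oxygen bond forms, a carbon-carbon bond breaks and a carbon-oxygen double bond becomes a single bond: this step and the other members of its class, steps that start from one molecule, taken from two public data sets and computed anew, share this pattern of bonds. The class takes in which changing bonds share an atom and leaves out all else in a structure; in size the members go up to 10 non-hydrogen atoms.

The reactant is one open-chain molecule, a urea. C6 is its carbonyl carbon, double-bonded to O9, and it carries an amino group and one other nitrogen. That other nitrogen bears one hydrogen and links C6 to C7. C7 carries a hydroxyl group, one hydrogen and the aldehyde carbon C5, and C5 carries one hydrogen and its own doubly bonded oxygen. Read along the chain, the atoms run O9, C6, the linking nitrogen, C7, C5, with no bond drawn between C6 and C7 and none between C5 and O9. At the saddle point the reacting atoms C5, C6, C7 and O9 form a ring of four atoms. The product has a new three-membered ring made of C6, C7 and the linking nitrogen. Beside its ring bonds, C6 now bears the amino group and O9, and C7 bears the hydroxyl group and one hydrogen. C5, bonded to O9, is the carbon of a formate ester group.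

In this class one molecule passes through the saddle point; level, geometries and harmonic frequencies: B3LYP-D3(BJ)/def2-SVP, gas phase; both barriers count from the minimum at the reactant end of the path. Zero-point energy is what a molecule's vibrations keep at absolute zero; a barrier takes in its change from starting point to saddle point. This step's barrier goes from 81.4 kcal/mol in electronic energy to 79.7 kcal/mol with zero-point energy: by -1.7 kcal/mol. -2.3 kcal/mol is the median correction over 118 of the class's steps, and -3.8 kcal/mol to -1.5 kcal/mol holds four in five of them; the step told here lies inside that range. To estimate a further step of this class, take 2.3 kcal/mol off its electronic barrier and expect to be within 1.5 kcal/mol, as for at least four in five counted steps. Tried on this step: 81.4 kcal/mol with 2.3 kcal/mol taken off comes to 79.1 kcal/mol; the calculation gives 79.7 kcal/mol: 0.6 kcal/mol off, inside the margin.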